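A: On seeing `[CH2:9]=[CH:4][O:6][CH2:5][C:1](=[CH2:7])c1ccoc1` and `[CH2:5]=[C:1]([CH2:7][CH2:9][CH:4]=[O:6])c1ccoc1`, the forecaster thought of a shift in which six atoms pass their electrons round a cycle. The bonds are plain from the drawing. C9-C7 forms. O6-C5 breaks. C5-C1 rises to a double bond and C4-O6 rises to a double bond. C1-C7 drops to a single bond and C9-C4 drops to a single bond.

B: And the furan ring?

A: It hangs on C1, the middle carbon of the three-carbon unit C5, C1, C7. The forecaster reasoned that it would conjugate with whatever radical or cation character builds at C1, but mistook the site: an allyl fragment carries such character on its end carbons, here C5 and C7. It reasoned that this supposed conjugation would take a little off the barrier. The ring was otherwise thought to be a spectator.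

B: The path asked about has the boat shape. How did that enter the reasoning?

A: The forecaster pictured the two three-atom fragments eclipsed above one another. It reasoned that this eclipsing would cost energy against a chair, and that both partial bonds would be stretched somewhat. From these two effects the forecaster inferred its value for the barrier.

B: Which of the two partial bonds was expected to be the shorter one?

A: The breaking bond to oxygen was expected to be shorter than the forming bond between the two carbons. The forecaster argued that bonds to oxygen are shorter anyway, and that the oxygen fragment would hold on to its electrons for longer.

B: And the position of the saddle point along the path?

A: The forecaster thought that the step would release energy. It pictured both bonds as about midway in their change all the same, and it reasoned from this toward a placement in the middle.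

B: Then let us take the geometry. What does the six-membered ring of reacting atoms look like at the new bond?

A: The optimised structure has C9-C7 measuring 2.37 Å at the transition state, against C9-C7 measuring 1.54 Å at the product end of the path. The blind forecast of 2.30 Å for C9-C7 at the transition state is 0.07 Å shorter than the calculated value and counts as a hit.

B: Next the bond to oxygen.

A: It starts with O6-C5 measuring 1.42 Å at the reactant end of the path, and the saddle point shows O6-C5 measuring 1.94 Å at the transition state. For this distance, the forecast of 1.95 Å for O6-C5 is 0.01 Å longer than the calculated value and counts as a hit.

B: Lengths say one thing; how far have the bonds changed electronically?

A: A convention beforehand: by bond order is meant the Wiberg bond order in the IAO basis, by charge the IAO charge, at B3LYP-D3(BJ)/def2-SVP. With that, C9-C7 has made 32% of its change in bond order at the transition state, and O6-C5 has made 55% of its change in bond order. Also, on average the two forming and breaking bonds stand at 43% of their change in bond order.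

B: Where does that put the saddle point?

A: On that question, the blind forecast that the transition state would be central holds: the saddle point is central.

B: That leaves the energy. How are the energies counted?

A: Throughout, the level is ωB97M-V/def2-TZVP//B3LYP-D3(BJ)/def2-SVP in the gas phase and the energies are given in free energy (low modes after Grimme, 1 M), unless something else is named; a barrier is counted from the reactant at its lowest located minimum. The climb through the boat comes out as a barrier of 34.9 kcal/mol in free energy (low modes after Grimme, 1 M) above the reactant at its lowest located minimum at ωB97M-V/def2-TZVP//B3LYP-D3(BJ)/def2-SVP in the gas phase.

B: And the value named in advance?

A: As to the height, the blind forecast of 32.0 kcal/mol for the barrier in free energy (low modes after Grimme, 1 M) above the reactant at its lowest located minimum at ωB97M-V/def2-TZVP//B3LYP-D3(BJ)/def2-SVP in the gas phase lies 2.9 kcal/mol under the calculated value.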